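Let us begin with what the forecaster could see and what stayed hidden. On the board were the two drawn molecules, the product, the list of bonds that change, and the method to be used. No energy, no length, no charge from the calculation was available to it. For our own bookkeeping, partner A is `[H]/N=[C:9](/[NH:5]C)ON`, which bears N5 and C9, and partner B is `[CH2:6]=[CH2:7]`, which bears C6 and C7. As drawn, C6-C9 forms and C7-N5 forms, while N5-C9 breaks, and the alkene ends up stitched between the carbon and the nitrogen that used to be joined. The reacting atoms close a ring of four atoms at the transition state.

How did the reasoning go? The forecaster pictured a four-centre exchange in one stroke, and it reasoned that orbital overlap across so small a ring should be poor. The forecaster judged the two molecules to be a weak electronic pair, with the alkene expected to be a poor nucleophile toward the carbon and a poor electrophile toward the nitrogen lone pair. The forecaster thought the bond to be cleaved was strong and partly double in character through conjugation with its neighbours. The forecaster concluded that the barrier should be very high. On geometry, the forecaster argued that the new carbon-carbon contact should be fairly advanced because the carbon would have to come close before the old bond let go. The forecaster expected the breaking bond to be substantially stretched because loss of conjugation should already be well along. The forecaster inferred that the transition state should look like the product.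

Now we turn to the computed saddle point, and we take the geometry bond by bond. The optimised structure has C6-C9 measuring 2.08 Å at the transition state. On that contact, the forecast of 2.10 Å for C6-C9 is 0.02 Å longer than the calculated value and counts as a hit. Next we ask about the bond that must go. It starts as N5-C9 measuring 1.36 Å at the reactant end of the path, and at the top of the path we find N5-C9 measuring 1.50 Å at the transition state. The forecast of 1.95 Å for N5-C9 is 0.45 Å longer than the calculated value. The second new contact appears as C7-N5 measuring 1.87 Å.

How far have the bonds come? A word on definitions before we answer: charges are IAO charges and bond orders are Wiberg bond orders in the IAO basis, at B3LYP-D3(BJ)/def2-SVP. By that measure, the three forming and breaking bonds have made 37% of their change in bond order on average at the transition state. Regarding the position of the saddle point along the path, the blind forecast that the transition state would be late does not hold: the transition state is early. As to the course of events, the path runs in two stages through a single transition state, with no minimum between them, and along the path N5-C9 lags behind C6-C9.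

What remains is the height of the climb. We fix the convention once: energies are given in electronic energy at M06-2X/def2-TZVP//B3LYP-D3(BJ)/def2-SVP in the gas phase, unless something else is named, and a barrier is counted from the complex of the two partners. The calculation gives a barrier of 64.9 kcal/mol in electronic energy above the complex of the two partners at M06-2X/def2-TZVP//B3LYP-D3(BJ)/def2-SVP in the gas phase. For the height, the blind forecast of 62.0 kcal/mol for the barrier in electronic energy above the complex of the two partners at M06-2X/def2-TZVP//B3LYP-D3(BJ)/def2-SVP in the gas phase lies 2.9 kcal/mol under the calculated value.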